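`[H]/[N:9]=[C:5](C=O)/[C:7](N)=[CH:1]\[NH2:8]`

Question: for the shift of H8 from N8 to N9 in `[H]/[N:9]=[C:5](C=O)/[C:7](N)=[CH:1]\[NH2:8]`, what did a forecast made from the structures alone say about the transition state and the barrier, and what does the calculation give?

The forecaster could see the drawn reactant and the drawn product `[H]/[N:8]=[CH:1]/[C:7](N)=[C:5](/C=O)[NH2:9]`, the list of bonds that change, and the method to be used. It saw no energy, no distance and no bond order. What the drawings show is quickly told. H8 sits on the amino nitrogen N8, which is bonded to C1. The chain runs on through C7, which carries an amino group, to C5, which carries the aldehyde group and is doubly bonded to N9. In the step N8-H8 breaks and N9-H8 forms. In the product N8 is the imine nitrogen and N9 the amino nitrogen, and the aldehyde group stays on C5.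

The forecaster reasoned that the drawn stereochemistry puts N8 and N9 on the same side of the chain, so that the hydrogen would only have to cross a short gap. It pictured a cyclic transfer through a conjugated chain and expected such a transfer to be an easy one. The forecaster thought that a shift between two nitrogen atoms should cost somewhat more than a symmetric shift between two oxygen atoms, since it judged the nitrogen atoms to stand further apart. On the direction, the forecaster argued that the product places the new amino group and the aldehyde group on the same alkene carbon, where it mistakenly thought the amino lone pair could donate toward the carbonyl group (that lone pair is in fact conjugated through the alkene with the imine, not with the carbonyl). From this it expected the product to be lower in energy than the reactant. The forecaster concluded that the transition state should therefore lie toward the reactant side, and that the breaking bond would be stretched only a little while the forming bond would still be long.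

Now the calculation, starting with the geometry. At the outset the optimised structure has an N8-H8 distance of 1.03 Å at the reactant end of the path. At the saddle point the same bond shows an N8-H8 distance of 1.22 Å at the transition state. On this length, the forecast of 1.25 Å for N8-H8 came out 0.03 Å too long, which counts as a hit. The other nitrogen comes next: the hydrogen is found with an N9-H8 distance of 1.31 Å. The forecast of 1.35 Å for N9-H8 came out 0.04 Å too long, which counts as a hit. At the far side the new bond settles to an N9-H8 distance of 1.02 Å at the product end of the path.

How far have the two bonds come at that point? A word on terms: by bond order is meant the Wiberg bond order in the IAO basis, by charge the IAO charge, at B3LYP-D3(BJ)/def2-SVP. The saddle point carries an N8-H8 bond order of 0.49 at the transition state and an N9-H8 bond order of 0.41. Expressed as progress, on average the two forming and breaking bonds stand at 43% of their change in bond order. As to where the saddle point lies, the blind forecast that the transition state would be early does not hold: the transition state is central.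

The chain between the two nitrogen atoms takes part as well, with an N8-C1 bond order of 1.53 at the transition state, a C7-C1 bond order of 1.31 and a C5-N9 bond order of 1.43, as the alkene double bond moves from C7-C1 to C5-C7.

The energies remain, and their convention is this: what follows is electronic energy at ωB97M-V/def2-TZVP on geometries from B3LYP-D3(BJ)/def2-SVP in the gas phase wherever nothing else is named, with each barrier counted from the minimum at the reactant end of the path. Across the whole step the calculation finds a reaction energy in electronic energy between the minima at the two ends of the path at ωB97M-V/def2-TZVP//B3LYP-D3(BJ)/def2-SVP in the gas phase that comes to -3.4 kcal/mol. The climb to the saddle point comes out as a barrier of 9.8 kcal/mol in electronic energy above the minimum at the reactant end of the path at ωB97M-V/def2-TZVP//B3LYP-D3(BJ)/def2-SVP in the gas phase. For this quantity, the blind forecast of 11.0 kcal/mol for the barrier in electronic energy above the minimum at the reactant end of the path at ωB97M-V/def2-TZVP//B3LYP-D3(BJ)/def2-SVP in the gas phase came out 1.2 kcal/mol too high, which counts as a hit.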